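`C[CH:3]([CH3:8])[N+:1](C)(C)[CH-:6]C#N`

One bond to make, H8-C6, and two to break, H8-C8 and C3-N1, connect the two sides of `C[CH:3]([CH3:8])[N+:1](C)(C)[CH-:6]C#N>>C[CH:3]=[CH2:8].C[N:1](C)[CH2:6]C#N`. The step drawn here, read from left to right, is an alpha',beta elimination of a free ammonium ylide over five centres, the ylide carbon taking the beta hydrogen, giving an alkene and a tertiary amine. The reactant `C[CH:3]([CH3:8])[N+:1](C)(C)[CH-:6]C#N` is a single molecule with two formal charges, a positive one on N1 and a negative one on C6. N1 bears two methyl groups, C3 and C6. C6 bears the cyano group and one hydrogen. C3 bears one hydrogen, a methyl group and C8, and C8 bears H8 and two further hydrogens. The product side has two neutral molecules. The alkene `[CH2:8]=[CH:3]C` contains C3 and C8, and C8-C3 rises to a double bond there. The tertiary amine `C[N:1](C)[CH2:6]C#N` contains N1, which bears two methyl groups and C6; C6 bears the former H8, a second hydrogen and the cyano group. All energies are electronic energies in the gas phase; the geometries come from B3LYP-D3(BJ)/def2-SVP and stay the same at both levels; reaction energies are differences between the separate, relaxed molecules of the two sides. This step's reaction energy is -27.6 kcal/mol at B3LYP/def2-SVP and -18.3 kcal/mol at B3LYP-D3(BJ)/def2-SVP: the reaction energy shifts by +9.3 kcal/mol. In this class, with 35 steps counted, the median shift is +7.7 kcal/mol, with eight of ten between +6.8 kcal/mol and +7.9 kcal/mol; among those counted, this step lies over that span. Given a further step of the class, add 7.7 kcal/mol to its reaction energy at B3LYP/def2-SVP to estimate the one at B3LYP-D3(BJ)/def2-SVP; 0.9 kcal/mol is the margin, as far as that span reaches from the median; the margin tells how well the one level can stand in for the other in this class, not how accurate either is. On this step: -27.6 kcal/mol plus 7.7 kcal/mol gives -19.9 kcal/mol, against -18.3 kcal/mol at B3LYP-D3(BJ)/def2-SVP, a gap of 1.6 kcal/mol, outside the margin; without the median shift the two values lie 9.3 kcal/mol apart.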